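The methoxycarbonyl member: `COC(=O)[CH:7]=[N+:2]=[N-:1].C[C:4]#[C:5]Br>>COC(=O)[C@H:7]1[N:2]=[N:1][C:4](C)=[C:5]1Br`. The 4-chlorophenyl member: `Clc1ccc([CH:7]=[N+:2]=[N-:1])cc1.C[C:4]#[C:5]Br>>C[C:4]1=[C:5](Br)[C@@H:7](c2ccc(Cl)cc2)[N:2]=[N:1]1`.

The two reactions shown share their class: either one, taken from left to right as drawn, is a 1,3-dipolar cycloaddition of a diazo compound to an alkyne.

One change separates the two structures: the group on C7, which is methoxycarbonyl in the methoxycarbonyl member and 4-chlorophenyl in the 4-chlorophenyl member. The left-hand side of each member holds two separate molecules. One is the diazo compound, a chain of C7, N2 and N1 with C7-N2 and N2-N1 drawn double, a positive formal charge on N2 and a negative one on N1. The other is the alkyne, with a triple bond between C4 and C5, a methyl group on C4 and bromine on C5. The right-hand side is one uncharged molecule, a five-membered ring of C7, N2, N1, C4 and C5. Two bonds are new there: C7-C5 and N1-C4. C7-N2 drops to a single bond, and C5-C4 is drawn double where the left-hand side has it triple. No bond is gone outright. The changed group sits directly on C7, an atom whose bonds change, on both sides. The ester group is joined to C7 through its carbonyl carbon. The 4-chlorophenyl group is joined through a ring carbon, with chlorine on the ring carbon opposite.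

What is compared throughout is the electronic reaction energy in the gas phase; one definition serves both members: right-hand side less left-hand side, taken between the separate, relaxed molecules of the two sides; lower means more negative or less positive, and a lower member is named only where the two differ by more than 1.0 kcal/mol; structures are not part of the comparison: reactants and products are those optimised at B3LYP-D3(BJ)/def2-SVP for both levels. The methoxycarbonyl member has a reaction energy of -41.7 kcal/mol at B3LYP/def2-SVP, the 4-chlorophenyl member one of -45.0 kcal/mol; the 4-chlorophenyl member's reaction energy is the lower of the two, by 3.3 kcal/mol. The reaction energies at B3LYP-D3(BJ)/def2-SVP are -49.3 kcal/mol (the methoxycarbonyl member) and -53.7 kcal/mol (the 4-chlorophenyl member), so that the 4-chlorophenyl member lies 4.4 kcal/mol lower. The difference, the 4-chlorophenyl member's reaction energy less the methoxycarbonyl member's, is itself a reaction energy: that of a formal exchange, the 4-chlorophenyl member's reaction run forwards and the methoxycarbonyl member's run backwards. From B3LYP/def2-SVP to B3LYP-D3(BJ)/def2-SVP, -7.6 kcal/mol is the shift of the methoxycarbonyl member's reaction energy and -8.7 kcal/mol that of the 4-chlorophenyl member's: the difference goes from -3.3 kcal/mol to -4.4 kcal/mol, a change of 1.1 kcal/mol. For 329 pairs from 315 reactions of the class, a pair's difference changes by a median of 0.7 kcal/mol, against 6.8 kcal/mol for a reaction energy alone, both as sizes; in eight pairs out of ten the change is 1.7 kcal/mol or less; a lower member is named at B3LYP/def2-SVP in 241 pairs; at B3LYP-D3(BJ)/def2-SVP that member stays lower in 218, gives way in 5, and the call is too close in 18; this pair was itself counted. For a pair of the class that was not counted, carry the difference at B3LYP/def2-SVP over unchanged; eight times out of ten the difference at B3LYP-D3(BJ)/def2-SVP lies within 1.7 kcal/mol of that; the lower member stays the lower in 218 of 241 pairs that can be ranked; for a single reaction energy the median shift is 6.8 kcal/mol, two times the difference's 0.7 kcal/mol or more; the 1.7 kcal/mol reflects how the differences scatter, not how accurate either level is. This pair's own difference changes by 1.1 kcal/mol between the two settings, within the rule's 1.7 kcal/mol; the 4-chlorophenyl member stays the lower member, at B3LYP/def2-SVP and at B3LYP-D3(BJ)/def2-SVP.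

How often such an estimate holds was counted on some computed cases of the class; for further cases it may hold less often.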